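How far along its path does the saddle point lie in this step: `N#C[C:5]1=[C:1](c2c(F)c(F)c(F)c(F)c2F)[C@@H:9]2O[C@H:3]1[CH:7]=[CH:2]2>>N#C[C:5]#[C:1]c1c(F)c(F)c(F)c(F)c1F.o1[cH:9][cH:2][cH:7][cH:3]1`?

Start with the bonds that have to go. C9-C1 breaks and C3-C5 breaks. These two bonds hold the pair C1 and C5 to the rest of the bicycle. No new bond joins atoms that were apart, and the remaining changes are changes of order. C5-C1 rises from a double bond to a triple bond. C9-C2 rises to a double bond, C7-C3 rises to a double bond, and C2-C7 drops to a single bond.

Now the molecules themselves. The left side is `N#C[C:5]1=[C:1](c2c(F)c(F)c(F)c(F)c2F)[C@H:9]2[CH:2]=[CH:7][C@@H:3]1O2`, a bicycle. Its six-membered carbon ring runs through C5, C1, C9, C2, C7 and C3, and one oxygen atom bridges C9 and C3. The right side holds two molecules: the alkyne `N#CC#Cc1c(F)c(F)c(F)c(F)c1F` and furan, `c1ccoc1`.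

The step drawn here, read from left to right, is a retro-Diels-Alder loss of an alkyne from a 7-oxanorbornadiene to a furan.

Next, what sits on the reacting atoms. C5 carries the cyano group. C1 carries the pentafluorophenyl group, a benzene ring with five fluorine atoms on it. These two groups stand on neighbouring carbons of the bicycle, and both leave with the alkyne, one on each end of its triple bond.

The other four carbons are plainer. C9 and C3 are the bridgeheads: each carries one hydrogen and is bonded to the bridging oxygen. C2 and C7 each carry one hydrogen as well, and they are joined to each other by the second double bond of the bicycle. C2 is bonded to C9, and C7 is bonded to C3.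

The bridging oxygen stays bonded to C9 and to C3 all the way. It becomes the ring oxygen of furan, whose five-membered ring consists of that oxygen, C9, C2, C7 and C3. All four carbons of that ring bear hydrogen alone, and furan carries no substituent.

The two breaking bonds differ in one respect as drawn. C9-C1 ends at the carbon with the pentafluorophenyl group, and C3-C5 ends at the carbon with the cyano group.

How far a bond has come means the share that it has made of its change in Wiberg bond order between the path's two ends; energies are electronic, at B3LYP-D3(BJ)/def2-SVP, in the gas phase, counted from the minimum at the reactant end of the path. This step's barrier is 31.3 kcal/mol and its reaction energy +8.7 kcal/mol. The saddle point in numbers: C9-C1 2.12 Å (bond order 0.41) and C3-C5 2.22 Å (bond order 0.33). At the saddle point the two breaking bonds have come 61% of their way on the mean; its class, 90 steps computed alike, has a median of 60%, with eight of ten from 59% to 62%: this step lies at the upper edge of that span, within a point of its end. Halved at the median of their reaction energies, +11.2 kcal/mol, these steps show a median of 60% at the saddle points of the less uphill half and of 61% in the other half: within a point of each other: in this class the two halves do not part; this step is of the less uphill half. Beside two other classes computed alike, from the most downhill on, each with its median reaction energy and the median of how far the bonds have come at its saddle points: a 1,3-dipolar cycloaddition of a nitrile ylide to an alkyne, 46 steps: -91.5 kcal/mol, 16%; a transfer of two hydrogens from an amine borane to an imine, 36 steps: -19.1 kcal/mol, 38%; this step's class, 90 steps: +11.2 kcal/mol, 60%. Eight of ten or more of the steps of this step's class keep within 2 points of its median; allow for as much on a next step of the class. With the geometries unchanged, a better level, ωB97M-V/def2-TZVP, gives this step a barrier of 38.8 kcal/mol and a reaction energy of +14.4 kcal/mol. At ωB97M-V/def2-TZVP the median reaction energy for this step's class would be about +14 kcal/mol in place of +11.2 kcal/mol.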